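`C[Si](C)(C)[N:9]=[N+:5]=[N-:6].COC(=O)OC[C:1]#[CH:3]`

Start with the ring of five atoms in which the bonds change: N9, N5 and N6 from the azide, C1 and C3 from the alkyne. Here is the step as drawn, with the same labels on both sides: `C[Si](C)(C)[N:9]=[N+:5]=[N-:6].COC(=O)OC[C:1]#[CH:3]>>COC(=O)OC[c:1]1[n:6][n:5][n:9]([Si](C)(C)C)[cH:3]1`. The step drawn here, read from left to right, is a 1,3-dipolar cycloaddition of an azide to an alkyne. Now look at the product side. N9-C3 forms and N6-C1 forms, so the five atoms close into a ring. The trimethylsilyl group stays on N9, the carbonate chain stays on C1, and C3 keeps its hydrogen.

So what are your questions? How high is the saddle point between these two ends? And when somebody quotes "the barrier", which number do they mean? One saddle point can carry several correct numbers, so let us fix our terms: unless something else is named, barriers are counted from the complex of the two partners and given in electronic energy, in the gas phase, at ωB97M-V/def2-TZVP//B3LYP-D3(BJ)/def2-SVP. On that footing, the step has a barrier of 26.3 kcal/mol at ωB97M-V/def2-TZVP//B3LYP-D3(BJ)/def2-SVP in the gas phase, in electronic energy, above the complex of the two partners.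

What does zero-point energy do? Take it next, and you read a barrier of 25.9 kcal/mol at ωB97M-V/def2-TZVP//B3LYP-D3(BJ)/def2-SVP in the gas phase, in electronic energy with zero-point energy, above the complex of the two partners. And the shift? At B3LYP-D3(BJ)/def2-SVP in the gas phase, electronic energy with zero-point energy in place of electronic energy moves the barrier, counted from the complex of the two partners, by 0.4 kcal/mol: the two values count as about the same.

Enthalpy is the next rung, with a barrier of 25.1 kcal/mol at ωB97M-V/def2-TZVP//B3LYP-D3(BJ)/def2-SVP in the gas phase, in enthalpy, above the complex of the two partners. This shift has a direction: at B3LYP-D3(BJ)/def2-SVP in the gas phase, enthalpy in place of electronic energy lowers the barrier, counted from the complex of the two partners, by 1.2 kcal/mol.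

What about free energy? The harmonic treatment yields a barrier of 26.0 kcal/mol at ωB97M-V/def2-TZVP//B3LYP-D3(BJ)/def2-SVP in the gas phase, in free energy (harmonic, 1 atm), above the complex of the two partners. Its shift runs like this: at B3LYP-D3(BJ)/def2-SVP in the gas phase, free energy (harmonic, 1 atm) in place of electronic energy moves the barrier, counted from the complex of the two partners, by 0.3 kcal/mol: the two values count as about the same.

Now treat the low modes after Grimme, and you arrive at a barrier of 26.2 kcal/mol at ωB97M-V/def2-TZVP//B3LYP-D3(BJ)/def2-SVP in the gas phase, in free energy (low modes after Grimme, 1 atm), above the complex of the two partners. Here is the matching shift: at B3LYP-D3(BJ)/def2-SVP in the gas phase, free energy (low modes after Grimme, 1 atm) in place of electronic energy moves the barrier, counted from the complex of the two partners, by 0.1 kcal/mol: the two values count as about the same.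

One choice remains. The standard state says at what reference concentration of each dissolved species a free energy is counted. Change it, and the harmonic treatment yields a barrier of 26.0 kcal/mol at ωB97M-V/def2-TZVP//B3LYP-D3(BJ)/def2-SVP in the gas phase, in free energy (harmonic, 1 M), above the complex of the two partners. For its shift, at B3LYP-D3(BJ)/def2-SVP in the gas phase, free energy (harmonic, 1 M) in place of electronic energy moves the barrier, counted from the complex of the two partners, by 0.3 kcal/mol: the two values count as about the same. The Grimme treatment on this standard state yields a barrier of 26.2 kcal/mol at ωB97M-V/def2-TZVP//B3LYP-D3(BJ)/def2-SVP in the gas phase, in free energy (low modes after Grimme, 1 M), above the complex of the two partners. For that shift, at B3LYP-D3(BJ)/def2-SVP in the gas phase, free energy (low modes after Grimme, 1 M) in place of electronic energy moves the barrier, counted from the complex of the two partners, by 0.1 kcal/mol: the two values count as about the same.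

Where does the step lead? The step has a -62.8 kcal/mol reaction energy at ωB97M-V/def2-TZVP//B3LYP-D3(BJ)/def2-SVP in the gas phase, in electronic energy, between the minima at the two ends of the path. The path shows a -59.3 kcal/mol reaction energy at B3LYP-D3(BJ)/def2-SVP in the gas phase, in electronic energy, between the minima at the two ends of the path.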